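`CO[C:3]1=[CH:4][C:6](=O)[C@@H:2]1C1OCCO1`

The one position that varies in this series is C2, and seven groups are tried there: the five-membered ring with two oxygens in `CO[C:3]1=[CH:4][C:6](=O)[C@@H:2]1C1OCCO1`, trifluoromethyl, trifluoromethoxy, (methoxycarbonyl)methyl, cyanomethyl, tert-butoxy and chloro. Everything else in the reactants stays the same from member to member. Each reactant is drawn as a four-membered ring that holds a ketone, a carbon-carbon double bond and a methoxy group on that double bond. The ring runs from C2 to C3, on to C4, on to C6 and back to C2. C6 is the carbonyl carbon, C3 bears the methoxy group, C4 bears one hydrogen, and C2 bears one hydrogen and the group that varies.

All seven members undergo the same ring opening, written for the member with the oxygen-bearing ring as `CO[C:3]1=[CH:4][C:6](=O)[C@@H:2]1C1OCCO1>>CO/[C:3]([CH:4]=[C:6]=O)=[CH:2]\C1OCCO1`. C6-C2 breaks, and the ring is gone. C4-C3 drops to a single bond, C3-C2 rises to a double bond, and C6-C4 rises to a double bond. C6 keeps its oxygen, and the open chain ends in a ketene unit. The chloro member shows this in its simplest form: `COC1=CC(=O)[C@H]1Cl` opens to `CO/C(C=C=O)=C\Cl`.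

The varied group is attached directly to a reacting atom. C2 is one end of the bond that breaks, and it is also one end of the new double bond to C3. The atom of the group that touches C2 is two bonds away from C6 and two bonds away from C3. That atom gives a natural way to sort the members as drawn. In the tert-butoxy member, `COC1=CC(=O)[C@H]1OC(C)(C)C`, and the trifluoromethoxy member, `COC1=CC(=O)[C@H]1OC(F)(F)F`, it is an oxygen. In the chloro member it is a chlorine, and the group consists of that one atom. In the other four it is a carbon, and these four divide again. In the trifluoromethyl member, `COC1=CC(=O)[C@H]1C(F)(F)F`, that carbon bears three fluorines. One of the four carries a five-membered ring, attached through its carbon that bears two oxygens. In the cyanomethyl member, `COC1=CC(=O)[C@H]1CC#N`, and the (methoxycarbonyl)methyl member, `COC(=O)C[C@H]1C(=O)C=C1OC`, the attached carbon is a methylene, and the cyano group or the ester group stands one atom further out.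

Two things are open. How high is the barrier to the ring opening for each group? And does any other quantity of the calculation change along with it from one member to the next?

For the energies, barriers are counted from the reactant at its lowest located minimum; unless something else is named they are given in electronic energy, in the gas phase, at ωB97M-V/def2-TZVP//B3LYP-D3(BJ)/def2-SVP. Among the groups bound through carbon, the barrier in electronic energy above the reactant at its lowest located minimum at ωB97M-V/def2-TZVP//B3LYP-D3(BJ)/def2-SVP in the gas phase for the trifluoromethyl member, 24.7 kcal/mol, is lower than that for the 1,3-dioxolan-2-yl member, 27.6 kcal/mol. In a pairing of an oxygen group with a carbon group, the barrier in electronic energy above the reactant at its lowest located minimum at ωB97M-V/def2-TZVP//B3LYP-D3(BJ)/def2-SVP in the gas phase for the trifluoromethoxy member, 25.5 kcal/mol, and that for the (methoxycarbonyl)methyl member, 26.0 kcal/mol, are about the same. In a second pairing of that kind, the barrier in electronic energy above the reactant at its lowest located minimum at ωB97M-V/def2-TZVP//B3LYP-D3(BJ)/def2-SVP in the gas phase for the tert-butoxy member, 23.8 kcal/mol, is lower than that for the cyanomethyl member, 26.7 kcal/mol. The group that stands in a class of its own, chlorine, comes with a 25.5 kcal/mol barrier in electronic energy above the reactant at its lowest located minimum at ωB97M-V/def2-TZVP//B3LYP-D3(BJ)/def2-SVP in the gas phase for the chloro member. Over all seven, the calculation finds a range of 3.8 kcal/mol between the lowest and the highest value of the barrier in electronic energy above the reactant at its lowest located minimum at ωB97M-V/def2-TZVP//B3LYP-D3(BJ)/def2-SVP in the gas phase in the series. Beside it stands a range of 3.8 kcal/mol between the lowest and the highest value of the barrier in electronic energy above the reactant at its lowest located minimum at B3LYP-D3(BJ)/def2-SVP in the gas phase in the series.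

The energy of the whole opening is the first quantity to set beside these barriers. The two groups bound through oxygen come with a reaction energy of 5.7 kcal/mol in electronic energy between the separate, relaxed molecules of the two sides at ωB97M-V/def2-TZVP//B3LYP-D3(BJ)/def2-SVP in the gas phase for the tert-butoxy member and a reaction energy of 6.3 kcal/mol in electronic energy between the separate, relaxed molecules of the two sides at ωB97M-V/def2-TZVP//B3LYP-D3(BJ)/def2-SVP in the gas phase for the trifluoromethoxy member. Chlorine on C2 brings a reaction energy of 8.2 kcal/mol in electronic energy between the separate, relaxed molecules of the two sides at ωB97M-V/def2-TZVP//B3LYP-D3(BJ)/def2-SVP in the gas phase for the chloro member. Where the attached carbon bears fluorine or oxygen, the calculation places a reaction energy of 7.7 kcal/mol in electronic energy between the separate, relaxed molecules of the two sides at ωB97M-V/def2-TZVP//B3LYP-D3(BJ)/def2-SVP in the gas phase for the trifluoromethyl member and a reaction energy of 7.8 kcal/mol in electronic energy between the separate, relaxed molecules of the two sides at ωB97M-V/def2-TZVP//B3LYP-D3(BJ)/def2-SVP in the gas phase for the 1,3-dioxolan-2-yl member. Where it is a methylene, there stand a reaction energy of 7.0 kcal/mol in electronic energy between the separate, relaxed molecules of the two sides at ωB97M-V/def2-TZVP//B3LYP-D3(BJ)/def2-SVP in the gas phase for the cyanomethyl member and a reaction energy of 7.2 kcal/mol in electronic energy between the separate, relaxed molecules of the two sides at ωB97M-V/def2-TZVP//B3LYP-D3(BJ)/def2-SVP in the gas phase for the (methoxycarbonyl)methyl member. Across the series the barrier in electronic energy above the reactant at its lowest located minimum at ωB97M-V/def2-TZVP//B3LYP-D3(BJ)/def2-SVP in the gas phase shows no usable straight-line relation with the reaction energy in electronic energy between the separate, relaxed molecules of the two sides at ωB97M-V/def2-TZVP//B3LYP-D3(BJ)/def2-SVP in the gas phase.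

A length comes next: the distance across the bond that breaks, at the saddle point itself. The oxygen groups have C6-C2 measuring 2.15 Å at the transition state of the tert-butoxy member and C6-C2 measuring 2.15 Å at the transition state of the trifluoromethoxy member. With chlorine there is C6-C2 measuring 2.16 Å at the transition state of the chloro member. The methylene groups show C6-C2 measuring 2.16 Å at the transition state of the cyanomethyl member and C6-C2 measuring 2.17 Å at the transition state of the (methoxycarbonyl)methyl member. The two remaining carbon groups show C6-C2 measuring 2.18 Å at the transition state of the 1,3-dioxolan-2-yl member and C6-C2 measuring 2.18 Å at the transition state of the trifluoromethyl member.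

Charges and bond orders now enter the account, and the bond orders are of Wiberg's kind, in the IAO basis and the charges are IAO charges, at B3LYP-D3(BJ)/def2-SVP. C2 is the atom that carries the varied group, and its charge is the one to compare. For the carbon groups with fluorine or oxygen on the attached carbon, the optimised structures have a charge of -0.35 e on C2 at the transition state of the trifluoromethyl member and a charge of -0.29 e on C2 at the transition state of the 1,3-dioxolan-2-yl member. The methylene groups have a charge of -0.26 e on C2 at the transition state of the cyanomethyl member and a charge of -0.27 e on C2 at the transition state of the (methoxycarbonyl)methyl member. Chlorine gives a charge of -0.28 e on C2 at the transition state of the chloro member. The oxygen groups give a charge of -0.08 e on C2 at the transition state of the tert-butoxy member and a charge of -0.09 e on C2 at the transition state of the trifluoromethoxy member.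

Does the charge on C2 at the transition state go along with the barrier here?

Among the seven members, in six of the nine pairs that differ in both, the lower barrier in electronic energy above the reactant at its lowest located minimum at ωB97M-V/def2-TZVP//B3LYP-D3(BJ)/def2-SVP in the gas phase goes with the less negative charge on C2 at the transition state, in the other three with the more negative: the two do not go one way together; in four further pairs the barrier differs though that charge does not.

One quantity remains: the progress of the bond that breaks, C6-C2, at the transition state. Among the groups bound through oxygen, C6-C2 stands at 61% of its change in bond order at the transition state of the tert-butoxy member, and C6-C2 stands at 60% of its change in bond order at the transition state of the trifluoromethoxy member. With chlorine on C2, C6-C2 stands at 61% of its change in bond order at the transition state of the chloro member. Among the groups bound through carbon, C6-C2 stands at 62% of its change in bond order at the transition state of the 1,3-dioxolan-2-yl member, and C6-C2 stands at 62% of its change in bond order at the transition state of the trifluoromethyl member. The methylene groups add a further pair of values: C6-C2 stands at 61% of its change in bond order at the transition state of the (methoxycarbonyl)methyl member, and C6-C2 stands at 59% of its change in bond order at the transition state of the cyanomethyl member. Where does each saddle point stand between reactant and product? The transition state of the 1,3-dioxolan-2-yl member is late, the transition state of the trifluoromethyl member is late and the transition state of the chloro member is late. Likewise, the transition state of the tert-butoxy member is late, the transition state of the trifluoromethoxy member is late and the transition state of the (methoxycarbonyl)methyl member is late. For the member that carries the cyano group, the transition state of the cyanomethyl member is central.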